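`O=C1CC[N+:2](=[CH2:6])[N-:7]1.C[CH:9]=[CH2:4]>>C[C@@H:9]1[N:7]2C(=O)CC[N:2]2[CH2:6][CH2:4]1`

`O=C1CC[N+:2](=[CH2:6])[N-:7]1.COC(=O)[CH:9]=[CH2:4]>>COC(=O)[C@H:9]1[N:7]2C(=O)CC[N:2]2[CH2:6][CH2:4]1`

Each of the two reactions drawn here, read from left to right, is a 1,3-dipolar cycloaddition of an azomethine imine to an alkene.

Same in both: the dipole, `[CH2:6]=[N+:2]1CCC(=O)[N-:7]1`. It is a five-membered ring made of a carbonyl carbon, two methylene carbons and two adjacent nitrogens. N7 carries the formal minus charge and is bonded to the carbonyl carbon and to N2. N2 carries the formal plus charge and holds the methylene carbon C6 outside the ring by a double bond. The reacting stretch of the dipole therefore runs C6, N2, N7. Each partner is a terminal alkene, with C4 as its bare methylene end and C9 as the carbon that bears a group.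

In both reactions, two bonds form: C6-C4 and N7-C9. C6-N2 drops to a single bond, and C4-C9 drops to a single bond. The formal charges are gone in the drawn products.

The one change is the group on C9, an atom that gains a bond: a methyl group in the methyl member, a methoxycarbonyl group in the methoxycarbonyl member.

Each product is a neutral bicycle of two five-membered rings sharing the nitrogen-nitrogen bond. The group stays on C9, now a ring carbon bonded to N7.

Each structure is the one optimised at B3LYP-D3(BJ)/def2-SVP, whatever the level of its energy; the zero of both barriers is the separated molecules; all barriers here are electronic energies in the gas phase; which barrier is the lower is said only for gaps over 1.0 kcal/mol.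

The methyl member comes to a barrier of 10.7 kcal/mol at M06-2X/def2-TZVP, the methoxycarbonyl member to one of 3.0 kcal/mol: the two lie 7.7 kcal/mol apart, and the methoxycarbonyl member has the lower barrier.

At ωB97M-V/def2-TZVP the barrier is 10.1 kcal/mol for the methyl member and 2.7 kcal/mol for the methoxycarbonyl member; between the two lies a gap of 7.4 kcal/mol, the methoxycarbonyl member being the lower.

Set against M06-2X/def2-TZVP, ωB97M-V/def2-TZVP moves the methyl member's barrier by -0.6 kcal/mol and the methoxycarbonyl member's by -0.3 kcal/mol; taken as the methoxycarbonyl member's barrier less the methyl member's, the gap is -7.7 kcal/mol at M06-2X/def2-TZVP and -7.4 kcal/mol at ωB97M-V/def2-TZVP, a move of 0.3 kcal/mol.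

For the 242 pairs counted in this class, which 267 reactions make up, barriers move by 0.7 kcal/mol in the median, gaps by 0.2 kcal/mol, each taken without its sign; in eight of ten pairs the gap moves by 0.4 kcal/mol at most; of the 189 pairs with a called gap at M06-2X/def2-TZVP the order is the same at ωB97M-V/def2-TZVP for 182, the other way round for none and too close to call for 7; this pair is among those counted.

With a further pair of the class in view, the estimate of the gap at ωB97M-V/def2-TZVP is the gap at M06-2X/def2-TZVP, to within 0.4 kcal/mol in eight cases of ten; against a gap's 0.2 kcal/mol, a barrier's own median move is 0.7 kcal/mol: twice as much or more; the 0.4 kcal/mol comes from the spread of the gaps' moves and says nothing of the error of either level.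

With 0.3 kcal/mol, the move of this pair's gap lies within the allowance of 0.4 kcal/mol; and the order stands: the lower barrier is the methoxycarbonyl member's at M06-2X/def2-TZVP and at ωB97M-V/def2-TZVP.

How often such an estimate holds was counted on some computed cases of the class; for further cases it may hold less often.

Each member's transition state is the endo one; the exo paths are not compared here.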